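Let us begin with what the forecaster could see, and what not. It had the two reactants, `C=[CH:9][N:6](C)C` and `N/[CH:1]=[CH:4]/N`, the product `C=[C-:9][N+:6](C)(C)[C@@H:1](N)[CH2:4]N`, and the list of bonds that change. It had no energy, no length, no bond order. You have the same drawings before you, so read them with me.

What must happen between the reactant picture and the product picture? N6 carries two methyl groups and the vinyl carbon C9. In the product N6 has a fourth bond, N6-C1, a new bond, and bears a formal positive charge. C9 has given up its hydrogen: C9-H9 breaks, and C9 is drawn with a formal negative charge. The hydrogen sits on the other carbon of the former alkene, where H9-C4 forms. The bond C4-C1, drawn double in the reactant, drops to a single bond. Count the reacting atoms around: N6, C1, C4, H9, C9. That is a ring of five atoms.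

Now the reasoning from the structures alone. The forecaster reasoned that a product with separated charges should lie very high above the reactants. It thought the carbanion at C9 would have nothing to stabilise it apart from the positive nitrogen next to it. The forecaster judged the alkene with its two amino groups to be electron-rich, and it expected such an alkene to be a poor partner for an attacking nitrogen. It reasoned that the lone pair on N6 would be shared with its own vinyl group, which should weaken N6 as a nucleophile. The hydrogen to be moved was thought to be a non-acidic vinylic one. From all this the forecaster expected a very large barrier.

What would that mean for the look of the transition state? The forecaster argued that so endothermic a step should have a late transition state. It therefore expected H9 to be largely handed over to C4, with a short H9-C4 distance. It expected N6-C1 to be substantially formed as well. The forecaster reasoned that bonds to ammonium leaving groups should stretch easily, so it guessed a length somewhat beyond a normal single bond. It thought the amino group on C1 could support cationic character there, and that this would allow some slack in N6-C1. The amino group on C4 was thought to disfavour carbanion character at C4, which should favour advanced hydrogen transfer.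

The energies are electronic energies at B3LYP-D3/TZVP in the gas phase, each side as the set optimised it, each molecule on its own: the energies and the saddle point come from the RGD1 data set, which assigned the saddle point to this reaction with a trained classifier and reports no path followed from it at a DFT level. Ours are the bond orders (Wiberg, IAO basis) and the IAO charges, at B3LYP-D3(BJ)/def2-SVP on the set's geometries.

Take the hydrogen to begin with. Where does it sit? The optimised saddle point has H9-C4 measuring 1.16 Å at the transition state, and C9-H9 measuring 1.83 Å. For the bond to C4, the forecast of 1.35 Å for H9-C4 came out 0.19 Å too long.

And the nitrogen? The same structure shows N6-C1 measuring 2.12 Å. The forecast of 1.60 Å for N6-C1 came out 0.52 Å too short.

Lengths are one view; you can ask the bond orders the same question. On the two new bonds, the bond order of N6-C1 at the transition state, 0.38, is smaller than that of H9-C4, 0.71. The breaking bond appears as C9-H9 with a bond order of 0.21 at the transition state. How far has each bond come, as a share of its own change? For the hydrogen's two bonds, H9-C4 has made 78% of its change in bond order, and C9-H9 has made 80% of its change in bond order. For the nitrogen, N6-C1 has made 42% of its change in bond order. Setting them side by side, H9-C4 is further along than N6-C1 at the transition state, and C9-H9 is further along than N6-C1 at the transition state. The alkene bond stands as C4-C1 with a bond order of 1.11 at the transition state.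

Put the three shares into one figure: on average the three forming and breaking bonds stand at 67% of their change in bond order. As to where the saddle point lies between the two sides, the blind forecast that the transition state would be late holds: the transition state is late.

Now the energies. How does the product stand against the reactants? The calculation gives a reaction energy of 37.9 kcal/mol. For the way back, the data set has a reverse barrier of 16.7 kcal/mol above the product. How high is the climb in the forward direction? It comes out as a barrier of 54.6 kcal/mol above the separate reactants. On that height, the blind forecast of 85.0 kcal/mol for the barrier came out 30.4 kcal/mol too high.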